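Take the ring of atoms in which the bonds change, and read it off the reaction as drawn: `CS(=O)(=O)[N:7]=[N+:4]=[N-:5].C/[CH:1]=[CH:2]/[N+](=O)[O-]>>CS(=O)(=O)[N:7]1[N:4]=[N:5][C@@H:2]([N+](=O)[O-])[C@@H:1]1C`. At the saddle point the reacting atoms N7, N4, N5, C2 and C1 form a ring of five atoms. As drawn, from left to right, this step is a 1,3-dipolar cycloaddition of an azide to an alkene.

What does the drawing settle? N7 carries the sulfonyl group, C1 carries the methyl group and C2 carries the nitro group. Two bonds form, N7-C1 and N5-C2. The C1-C2 double bond drops to a single bond, and N7-N4 drops to a single bond. The product is a five-membered ring.

What does the drawing leave open? It holds no energy, and a barrier is always a barrier at some level. So the first thing to ask is where the structures come from. The saddle point and the minima on both sides were optimised at B3LYP-D3(BJ)/def2-SVP, and every other level here is a single point on those structures. The setting, unless another is named: electronic energy, B3LYP-D3(BJ)/def2-SVP, the gas phase, with a barrier measured from the separated molecules.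

How far from the barrier at the geometry's own level does each other level stand, and in which direction? The first level to ask about shares its basis set with the geometry's own level. Set against B3LYP-D3(BJ)/def2-SVP, B3LYP/def2-SVP//B3LYP-D3(BJ)/def2-SVP raises the barrier, counted from the separated molecules, by 9.2 kcal/mol; both barriers are in electronic energy in the gas phase. The next one has another basis set as well. Set against B3LYP-D3(BJ)/def2-SVP, B3LYP/6-31G(d)//B3LYP-D3(BJ)/def2-SVP raises the barrier, counted from the separated molecules, by 9.1 kcal/mol; both barriers are in electronic energy in the gas phase. What does a change of basis set alone do? Set against B3LYP-D3(BJ)/def2-SVP, B3LYP-D3(BJ)/6-31G(d)//B3LYP-D3(BJ)/def2-SVP moves the barrier, counted from the separated molecules, by 0.2 kcal/mol: the two values count as about the same; both barriers are in electronic energy in the gas phase. The last level has another functional and another basis set. Set against B3LYP-D3(BJ)/def2-SVP, ωB97X-D/6-311+G(d,p)//B3LYP-D3(BJ)/def2-SVP raises the barrier, counted from the separated molecules, by 5.6 kcal/mol; both barriers are in electronic energy in the gas phase.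

Shifts are differences, so a sceptic still has to ask for the barriers themselves. The reference is a 9.8 kcal/mol barrier above the separated molecules, in electronic energy at B3LYP-D3(BJ)/def2-SVP in the gas phase. In the order of the shifts, next comes a 19.0 kcal/mol barrier above the separated molecules, in electronic energy at B3LYP/def2-SVP//B3LYP-D3(BJ)/def2-SVP in the gas phase. Then stands an 18.9 kcal/mol barrier above the separated molecules, in electronic energy at B3LYP/6-31G(d)//B3LYP-D3(BJ)/def2-SVP in the gas phase. The level with the basis set alone changed has a 9.6 kcal/mol barrier above the separated molecules, in electronic energy at B3LYP-D3(BJ)/6-31G(d)//B3LYP-D3(BJ)/def2-SVP in the gas phase. The last level has a 15.4 kcal/mol barrier above the separated molecules, in electronic energy at ωB97X-D/6-311+G(d,p)//B3LYP-D3(BJ)/def2-SVP in the gas phase.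

One question remains: what lies between the two sides of the step, level by level? The geometry's own level has a reaction energy of -24.7 kcal/mol between the separate, relaxed molecules of the two sides, in electronic energy at B3LYP-D3(BJ)/def2-SVP in the gas phase. Next comes a reaction energy of -15.9 kcal/mol between the separate, relaxed molecules of the two sides, in electronic energy at B3LYP/def2-SVP//B3LYP-D3(BJ)/def2-SVP in the gas phase. Then stands a reaction energy of -15.9 kcal/mol between the separate, relaxed molecules of the two sides, in electronic energy at B3LYP/6-31G(d)//B3LYP-D3(BJ)/def2-SVP in the gas phase. The level with the basis set alone changed has a reaction energy of -24.7 kcal/mol between the separate, relaxed molecules of the two sides, in electronic energy at B3LYP-D3(BJ)/6-31G(d)//B3LYP-D3(BJ)/def2-SVP in the gas phase. The last level has a reaction energy of -27.6 kcal/mol between the separate, relaxed molecules of the two sides, in electronic energy at ωB97X-D/6-311+G(d,p)//B3LYP-D3(BJ)/def2-SVP in the gas phase.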